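`COC(=O)C[C:1]1=[CH:9][CH:4]=[CH:6][C@:5]1(C)[CH:8]=O>>COC(=O)C[C@@:1]1([CH:8]=O)[CH:9]=[CH:4][CH:6]=[C:5]1C`

`C[C@@:5]1([CH:8]=O)[CH:6]=[CH:4][CH:9]=[C:1]1C1CCCC1>>C[C:5]1=[CH:6][CH:4]=[CH:9][C@:1]1(C1CCCC1)[CH:8]=O`

The two reactions shown share their class: either one, taken from left to right as drawn, is a [1,5]-sigmatropic shift of an acyl group around a cyclopentadiene ring.

The (methoxycarbonyl)methyl member and the cyclopentyl member are built on the same five-membered carbon ring. On the left-hand side of each reaction, C5 is the saturated ring carbon, and it carries a methyl group and the aldehyde carbon C8. Its ring neighbour C1 is an alkene carbon, double-bonded to C9, and C4 and C6 are joined by the second ring double bond. On the right-hand side, the aldehyde carbon C8 is attached to C1, which has become the saturated ring carbon, and C5, with its methyl group, is an alkene carbon. In both reactions the new bond is C8-C1, and C8-C5 breaks. C5-C6 and C9-C4 rise to double bonds, while C1-C9 and C4-C6 drop to single bonds. The one group changed is the group on C1: a methylene carrying a methyl ester in the (methoxycarbonyl)methyl member, and a cyclopentyl ring in the cyclopentyl member. On both sides of each reaction it stands directly on C1, an atom whose bonds change. On the left-hand side it is attached to the ring neighbour of C5, and on the right-hand side it shares C1 with C8.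

A reaction energy is, for both members, the difference between the reactant and the product, each at its lowest located minimum, left-hand side subtracted from right-hand side; the same structures, those optimised at B3LYP-D3(BJ)/def2-SVP, are used at both levels; two reaction energies within 1.0 kcal/mol of each other are too close to call; otherwise the more negative one is named as the lower; neither the kind of energy nor the medium changes: each number is an electronic reaction energy in the gas phase.

The (methoxycarbonyl)methyl member has a reaction energy of -1.3 kcal/mol at B3LYP/def2-SVP, the cyclopentyl member one of 0.3 kcal/mol: a difference of 1.6 kcal/mol, and the (methoxycarbonyl)methyl member lies lower.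

At B3LYP-D3(BJ)/def2-SVP, -0.5 kcal/mol is computed as the reaction energy of the (methoxycarbonyl)methyl member, -0.9 kcal/mol as that of the cyclopentyl member; with a difference of 0.4 kcal/mol no lower member is named.

The difference, the cyclopentyl member's reaction energy less the (methoxycarbonyl)methyl member's, is what a formal exchange would cost or give: the cyclopentyl member's reaction forwards together with the (methoxycarbonyl)methyl member's backwards.

The shifts from B3LYP/def2-SVP to B3LYP-D3(BJ)/def2-SVP are +0.8 kcal/mol (the (methoxycarbonyl)methyl member) and -1.2 kcal/mol (the cyclopentyl member); the difference between the two changes by 2.0 kcal/mol, from +1.6 kcal/mol to -0.4 kcal/mol.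

For this class the count runs over 155 pairs, which draw on 129 reactions: a pair's difference changes by a median of 0.3 kcal/mol, against 0.9 kcal/mol for a reaction energy alone, both as sizes; in eight pairs out of ten the change is 0.8 kcal/mol or less; a lower member is named at B3LYP/def2-SVP in 77 pairs; at B3LYP-D3(BJ)/def2-SVP that member stays lower in 66, gives way in none, and the call is too close in 11; this pair is part of that count.

For a pair of the class that was not counted, estimate the difference at B3LYP-D3(BJ)/def2-SVP by the one at B3LYP/def2-SVP; eight times out of ten the two lie within 0.8 kcal/mol; the lower member stays the lower in 66 of 77 pairs that can be ranked; for a single reaction energy the median shift is 0.9 kcal/mol, two times the difference's 0.3 kcal/mol or more; whether either level is right in itself, these counts do not say.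

This pair: a change of 2.0 kcal/mol in the difference, outside the 0.8 kcal/mol that covers eight pairs in ten; the ranking that can be given at B3LYP/def2-SVP, with the (methoxycarbonyl)methyl member lower, is too close to call at B3LYP-D3(BJ)/def2-SVP.

How often such an estimate holds was counted on some computed cases of the class; for further cases it may hold less often.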